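`CCC(=O)[C:9](=[O:5])[CH:6]=[C:1]=[O:3].C1C[C:8](=[O:2])C1`

C1 is the central carbon of a ketene, bonded to O3 and to C6. C6 carries one hydrogen and is joined to C9. C9 holds the carbonyl oxygen O5 and also bears a propanoyl group. The second molecule is cyclobutanone, with its carbonyl carbon C8 bound to O2. The step as drawn is `CCC(=O)[C:9](=[O:5])[CH:6]=[C:1]=[O:3].C1C[C:8](=[O:2])C1>>CCC(=O)[C:9]1=[CH:6][C:1](=[O:3])[O:2][C:8]2(CCC2)[O:5]1`. The step drawn here, read from left to right, is a [4+2] cycloaddition of an alpha-oxoketene with a carbonyl compound to a 1,3-dioxin-4-one. Two bonds form, O5-C8 and C1-O2. C9-C6 rises to a double bond. O5-C9 drops to a single bond, C6-C1 drops to a single bond and C8-O2 drops to a single bond. The product carries a six-membered ring that shares one carbon with the four-membered ring.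

The forecaster reasoned that the central ketene carbon C1 should be strongly electrophilic and that O5 should be a good nucleophile. It reasoned that the in-plane lone pairs and the orthogonal ketene pi system should spare the addition much of the cost of a conventional pericyclic geometry. The propanoyl group on C9 was expected to raise the electrophilicity of the ketene and to lower the nucleophilicity of O5, and these two effects should roughly cancel. Cyclobutanone should be a better partner than an ordinary ketone, and rehybridising C8 to tetrahedral was expected to ease the barrier and deepen the reaction energy. The forecaster concluded that giving up a carbon-oxygen pi bond and the cumulated ketene pi bond for two new sigma bonds should leave a fairly easy addition that runs downhill.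

How high is the saddle point? Barriers are counted from the separated molecules; unless something else is named they are given in electronic energy, in the gas phase, at ωB97M-V/def2-TZVP//B3LYP-D3(BJ)/def2-SVP. The calculation gives the step a barrier of 5.0 kcal/mol in electronic energy above the separated molecules at ωB97M-V/def2-TZVP//B3LYP-D3(BJ)/def2-SVP in the gas phase. The blind forecast of 12.0 kcal/mol for the barrier in electronic energy above the separated molecules at ωB97M-V/def2-TZVP//B3LYP-D3(BJ)/def2-SVP in the gas phase came out 7.0 kcal/mol too high.

Zero-point energy is the vibrational energy that a molecule retains even at its lowest vibrational level. With that term the step has a barrier of 7.0 kcal/mol in electronic energy with zero-point energy above the separated molecules at ωB97M-V/def2-TZVP//B3LYP-D3(BJ)/def2-SVP in the gas phase. The next kind of energy brings a barrier of 6.3 kcal/mol in enthalpy above the separated molecules at ωB97M-V/def2-TZVP//B3LYP-D3(BJ)/def2-SVP in the gas phase. Free energy brings a barrier of 20.9 kcal/mol in free energy (harmonic, 1 atm) above the separated molecules at ωB97M-V/def2-TZVP//B3LYP-D3(BJ)/def2-SVP in the gas phase. The treatment of the low modes gives a barrier of 20.8 kcal/mol in free energy (low modes after Grimme, 1 atm) above the separated molecules at ωB97M-V/def2-TZVP//B3LYP-D3(BJ)/def2-SVP in the gas phase. The other standard state then gives a barrier of 19.0 kcal/mol in free energy (harmonic, 1 M) above the separated molecules at ωB97M-V/def2-TZVP//B3LYP-D3(BJ)/def2-SVP in the gas phase, and with the low modes treated as well a barrier of 18.9 kcal/mol in free energy (low modes after Grimme, 1 M) above the separated molecules at ωB97M-V/def2-TZVP//B3LYP-D3(BJ)/def2-SVP in the gas phase.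

The count can also begin at the complex of the two partners, the minimum at the reactant end of the path. Counted that way, the step has a barrier of 9.2 kcal/mol in electronic energy above the complex of the two partners at ωB97M-V/def2-TZVP//B3LYP-D3(BJ)/def2-SVP in the gas phase. The same start gives a barrier of 12.2 kcal/mol in free energy (low modes after Grimme, 1 atm) above the complex of the two partners at ωB97M-V/def2-TZVP//B3LYP-D3(BJ)/def2-SVP in the gas phase.

What remains is where the step leads. The path ends with a reaction energy of -20.9 kcal/mol in electronic energy between the minima at the two ends of the path at ωB97M-V/def2-TZVP//B3LYP-D3(BJ)/def2-SVP in the gas phase. The same two minima have a reaction energy of -19.3 kcal/mol in electronic energy between the minima at the two ends of the path at B3LYP-D3(BJ)/def2-SVP in the gas phase. The two sides have a reaction energy of -25.2 kcal/mol in electronic energy between the separate, relaxed molecules of the two sides at ωB97M-V/def2-TZVP//B3LYP-D3(BJ)/def2-SVP in the gas phase. The blind forecast of -18.0 kcal/mol for the reaction energy in electronic energy between the separate, relaxed molecules of the two sides at ωB97M-V/def2-TZVP//B3LYP-D3(BJ)/def2-SVP in the gas phase came out 7.2 kcal/mol too high.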